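`COC/[N:7]=[C:3](\C)[CH:1]=[C:9](C)[CH3:5]`

H5-N7 has to be made and H5-C5 has to be broken in `COC/[N:7]=[C:3](\C)[CH:1]=[C:9](C)[CH3:5]>>COC[NH:7]/[C:3](C)=[CH:1]\[C:9](C)=[CH2:5]`.

As drawn, from left to right, this step is a [1,5] sigmatropic shift of hydrogen from a methyl group, cis to the imine carbon and facing the lone pair of nitrogen, to the nitrogen of a 1-azadiene, giving a dienamine.

What is the starting molecule? It is an azadiene with a chain of heavy atoms running from N7 to C5. N7 is double-bonded to C3, C3 is single-bonded to C1, and C1 is double-bonded to C9, which carries C5.

What sits at the reacting atoms? N7 bears a methoxymethyl group and a lone pair, and it has no hydrogen. C3 bears a methyl group, and C1 bears one hydrogen. C9 bears two methyl groups: one of them is C5, and H5 is one of its three hydrogens.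

Which bonds between N7 and C5 change as drawn? C3-N7 drops to a single bond, and C1-C3 rises to a double bond. C9-C1 drops to a single bond, and C5-C9 rises to a double bond.

What is new in the product? It is the dienamine: N7 now bears the former H5 beside the methoxymethyl group, and C5 has become a methylene end with two hydrogens.

Counted from the reactant at its lowest located minimum: electronic energies, gas phase, geometries from B3LYP-D3(BJ)/def2-SVP throughout.

From B3LYP-D3(BJ)/def2-SVP to B3LYP-D3(BJ)/def2-TZVP this step's barrier goes from 22.1 kcal/mol to 24.5 kcal/mol: by +2.4 kcal/mol.

The class's own record, 193 steps computed alike: a median move of +1.8 kcal/mol, eight of ten from +1.5 kcal/mol to +2.7 kcal/mol: this step lies inside that span.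

The class's median added to the barrier at B3LYP-D3(BJ)/def2-SVP estimates the barrier at B3LYP-D3(BJ)/def2-TZVP for a next step computed alike, 0.9 kcal/mol being the allowance: the sum lay that near in eight of ten or more of the steps counted.

This step's own barriers, 22.1 kcal/mol at B3LYP-D3(BJ)/def2-SVP and 24.5 kcal/mol at B3LYP-D3(BJ)/def2-TZVP, differ by 2.4 kcal/mol; the class's median added gives a sum of 23.9 kcal/mol, 0.6 kcal/mol away: within the allowance.

This step does not belong to the 193 steps counted.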